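For the step `C1CC1[N+:4](=[CH2:1])[O-:6].FC(F)(F)[C:2]1=[CH:8]CCC1>>FC(F)(F)[C@@:2]12CCC[C@@H:8]1[O:6][N:4](C1CC1)[CH2:1]2`, what barrier and what reaction energy does each level give when the saddle point and the minima on both sides stay as optimised at B3LYP-D3(BJ)/def2-SVP?

In the first molecule N4 bears a formal positive charge and has three neighbours: C1, a methylene end joined to it by a double bond; O6, which bears a formal negative charge; and a cyclopropyl ring. In the second molecule C2 and C8 share the double bond of a five-membered ring. C2 bears the trifluoromethyl group, and C8 bears one hydrogen. Two bonds form: C1-C2 and O6-C8. C1-N4 drops to a single bond, and so does C2-C8. The product holds a new five-membered ring made of C1, C2, C8, O6 and N4. The step drawn here, read from left to right, is a 1,3-dipolar cycloaddition of a nitrone to an alkene. The ring that holds the reacting double bond sits under the dipole's middle atom, and the group on that ring's reacting carbon points away from that atom.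

Two things are open. How high is the barrier at the level of the geometries, and what reaction energy goes with it? And what does each single point on those geometries give for the same two quantities?

The level is B3LYP-D3(BJ)/def2-SVP in the gas phase, the energies are given in electronic energy and a barrier is counted from the separated molecules, unless something else is named. The calculation gives a barrier of 7.0 kcal/mol at B3LYP-D3(BJ)/def2-SVP in the gas phase, in electronic energy, above the separated molecules. For the two sides of the step it has a reaction energy of -35.4 kcal/mol at B3LYP-D3(BJ)/def2-SVP in the gas phase, in electronic energy, between the separate, relaxed molecules of the two sides.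

Begin with the level that keeps the name of the geometry's level and changes only the basis set. The saddle point there carries a barrier of 13.5 kcal/mol at B3LYP-D3(BJ)/def2-TZVP//B3LYP-D3(BJ)/def2-SVP in the gas phase, in electronic energy, above the separated molecules. The two sides come to a reaction energy of -27.4 kcal/mol at B3LYP-D3(BJ)/def2-TZVP//B3LYP-D3(BJ)/def2-SVP in the gas phase, in electronic energy, between the separate, relaxed molecules of the two sides. Set against B3LYP-D3(BJ)/def2-SVP, B3LYP-D3(BJ)/def2-TZVP//B3LYP-D3(BJ)/def2-SVP raises the barrier, counted from the separated molecules, by 6.5 kcal/mol; both barriers are in electronic energy in the gas phase.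

The next single point changes the basis set again and carries no correction term in its name. How high is the saddle point now? The step shows a barrier of 16.9 kcal/mol at B3LYP/6-31G(d)//B3LYP-D3(BJ)/def2-SVP in the gas phase, in electronic energy, above the separated molecules. Beside it stands a reaction energy of -28.5 kcal/mol at B3LYP/6-31G(d)//B3LYP-D3(BJ)/def2-SVP in the gas phase, in electronic energy, between the separate, relaxed molecules of the two sides. Set against B3LYP-D3(BJ)/def2-SVP, B3LYP/6-31G(d)//B3LYP-D3(BJ)/def2-SVP raises the barrier, counted from the separated molecules, by 9.9 kcal/mol; both barriers are in electronic energy in the gas phase.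

Two further names remain, each on the basis set of the first single point. One of them yields a barrier of 14.1 kcal/mol at M06-2X/def2-TZVP//B3LYP-D3(BJ)/def2-SVP in the gas phase, in electronic energy, above the separated molecules. With it comes a reaction energy of -37.3 kcal/mol at M06-2X/def2-TZVP//B3LYP-D3(BJ)/def2-SVP in the gas phase, in electronic energy, between the separate, relaxed molecules of the two sides. Set against B3LYP-D3(BJ)/def2-SVP, M06-2X/def2-TZVP//B3LYP-D3(BJ)/def2-SVP raises the barrier, counted from the separated molecules, by 7.1 kcal/mol; both barriers are in electronic energy in the gas phase.

The last one yields a barrier of 11.5 kcal/mol at PBE0-D3(BJ)/def2-TZVP//B3LYP-D3(BJ)/def2-SVP in the gas phase, in electronic energy, above the separated molecules. With it comes a reaction energy of -36.2 kcal/mol at PBE0-D3(BJ)/def2-TZVP//B3LYP-D3(BJ)/def2-SVP in the gas phase, in electronic energy, between the separate, relaxed molecules of the two sides. Set against B3LYP-D3(BJ)/def2-SVP, PBE0-D3(BJ)/def2-TZVP//B3LYP-D3(BJ)/def2-SVP raises the barrier, counted from the separated molecules, by 4.5 kcal/mol; both barriers are in electronic energy in the gas phase.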